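`C[C:3]([CH3:4])=[CH:1][N-:8][N+:7]#[C:10]c1cccnc1`

Bonds to make and break: H4-C10 forms and H4-C4 breaks, in `C[C:3]([CH3:4])=[CH:1][N-:8][N+:7]#[C:10]c1cccnc1>>C[C:3](=[CH2:4])/[CH:1]=[N:8]\[N:7]=[CH:10]\c1cccnc1`. The step drawn here, read from left to right, is a [1,6] shift of hydrogen from a methyl group, cis to the dipole on the far carbon of the vinyl group, to the nitrile carbon of an N-vinyl nitrile imine, giving an azine. This shift is one of two rival steps of this nitrile imine, and this calculation does not show it to beat the other, ring closure to a 4H-pyrazole. On the left stands the nitrile imine: C10 is triple-bonded to N7, N7 carries the formal plus charge, and N8 carries the formal minus charge and is bonded to the vinyl carbon C1. C10 has no hydrogen here, and its one substituent is a pyridine ring, joined meta to the ring nitrogen. C3, the far vinyl carbon, carries two methyl groups, and C4 is the one that holds H4. Note for later: C4 and C10 are the two ends of a chain of six atoms, running through C3, C1, N8 and N7. On the right stands the azine, an open chain with both formal charges gone. C10 now carries the former H4, and N7-C10 is drawn double where it was triple. C4 is a methylene end: C4-C3 rises to a double bond and C3-C1 drops to a single bond. C1-N8 rises to a double bond. The drawing puts C3 and N7 cis across C1-N8, and the pyridine ring trans to N8 across N7-C10. The class is one in which one molecule becomes another; the level is B3LYP-D3(BJ)/def2-SVP in the gas phase, for geometries and harmonic frequencies too; both reaction energies are taken between the reactant and the product, each at its lowest located minimum, the reactant side's energy being taken off the product side's; free energies are for ideal gases at 298.15 K, each species at 1 atm; the entropy term of a correction is minus that temperature times the change of entropy, so a loss of entropy gives it a plus sign. A correction of +2.2 kcal/mol leads from this step's reaction energy of -19.7 kcal/mol in electronic energy to -17.5 kcal/mol in free energy. The entropy term alone comes to +1.8 kcal/mol: as many molecules leave as entered, and what changes is mostly vibration; zero-point energy and thermal enthalpy make up the other +0.4 kcal/mol of the correction. Class aside, over 17,607 computed steps in which one molecule becomes another, none larger than 26 non-hydrogen atoms, the corrections have their median at +0.1 kcal/mol; -1.6 kcal/mol to +3.1 kcal/mol holds four in five; for any such step of a class not counted here the rule by the count of molecules lets the electronic reaction energy stand as the estimate; margin 3.0 kcal/mol. Among 99 counted steps of this class the median correction is +1.4 kcal/mol; +0.6 kcal/mol to +2.5 kcal/mol holds four in five; the step told here stands inside that range. The class's own rule puts the reaction energy in free energy of a further step of the class at its electronic reaction energy plus 1.4 kcal/mol, margin 1.1 kcal/mol, the greatest distance from the median inside that range; at least four in five of the counted steps lie within it; such a margin covers the correction alone and says nothing of how accurate either reaction energy is; 1.1 kcal/mol on a median correction of 1.4 kcal/mol: more than half: what the class adds for a further step is the direction of the correction more than a number. This step by the count of molecules: -19.7 kcal/mol unchanged, against -17.5 kcal/mol from the calculation, a gap of 2.2 kcal/mol, inside the count's margin of 3.0 kcal/mol. The class's rule yields -19.7 kcal/mol plus 1.4 kcal/mol, that is -18.3 kcal/mol, and leaves 0.8 kcal/mol to the computed -17.5 kcal/mol: inside the class's margin of 1.1 kcal/mol; of the two the class's rule lands nearer. On the same geometries the more reliable ωB97M-V/def2-TZVP gives this step an electronic reaction energy of -26.9 kcal/mol.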